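Start with what sits on the reacting atoms in the drawing: `CC(=O)c1ccc([C:5]#[N+:6][N-:4][C:7](C)=[O:8])cc1>>CC(=O)c1ccc(-[c:5]2[o:8][c:7](C)[n:4][n:6]2)cc1`. As drawn, from left to right, this step is a ring closure of an N-acyl nitrile imine to a 1,3,4-oxadiazole.

On the left, C5 carries a benzene ring and is tied by a triple bond to N6, which bears the formal plus charge. N6 is joined to N4, which bears the formal minus charge, and N4 is joined to the acyl carbon C7. C7 carries a methyl group and a double bond to O8. That makes an open chain of five atoms, C5, N6, N4, C7 and O8, with a carbon at one end and an oxygen at the other. None of these five atoms bears a hydrogen. The benzene ring holds an acetyl group para to C5; this ketone carries no labels, and none of its bonds changes in this step.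

The oxygen end of the chain meets the carbon end: C5-O8 forms, the one new bond as drawn, and it closes the chain into a ring. In the same step, written with localised bonds, C7-O8 drops to a single bond, N4-C7 rises to a double bond, and C5-N6 goes from the triple bond on the left to a double bond in the ring. The product is a neutral five-membered ring of one oxygen, two nitrogens and two carbons, with O8 between C5 and C7. In it, C5 bears the benzene ring and C7 bears the methyl group, and both formal charges are gone.

Gas phase, electronic energies, barriers from the reactant at its lowest located minimum; the geometries come from B3LYP-D3(BJ)/def2-SVP. Between B3LYP/def2-SVP and B3LYP-D3(BJ)/def2-SVP this step's barrier moves by -1.1 kcal/mol: from 7.1 kcal/mol to 6.0 kcal/mol. Eight of ten of the 97 steps of its class computed alike show a move between -1.2 kcal/mol and -0.8 kcal/mol, with a median of -1.1 kcal/mol: this step lies inside that span. What to allow for on a next step of this class computed alike: 0.3 kcal/mol around the barrier at B3LYP/def2-SVP with the class's median added, as in eight of ten or more of these steps. For this step the sum is 6.0 kcal/mol and the barrier at B3LYP-D3(BJ)/def2-SVP 6.0 kcal/mol: 0.0 kcal/mol apart, within the allowance; with nothing added the two barriers lie 1.1 kcal/mol apart; this step is itself among the 97 steps counted.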